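In `[Cl:7][C:4][Cl:3].CC(C)(C)OC(C)(C)[C:2]#[CH:9]>>CC(C)(C)OC(C)(C)[C:2]1=[CH:9][C@@:4]1([Cl:7])[Cl:3]`, C4 bears two chlorine atoms, Cl3 and Cl7, C9 bears one hydrogen, and C2 bears a carbon that carries two methyl groups and an ether oxygen. The step drawn here, read from left to right, is an addition of a singlet carbene to an alkyne (a cyclopropene forms). The left side holds two separate molecules. One is dichlorocarbene, `[Cl:7][C:4][Cl:3]`, in which C4 is a two-coordinate carbon. The other is the terminal alkyne `[CH:9]#[C:2]C(C)(C)OC(C)(C)C`, also an ether, in which the oxygen links the carbon next to C2 to a second carbon with three methyl groups. That side chain on C2 holds seven carbon atoms and one oxygen atom, and the carbon next to C2 carries no hydrogen. The two ends of the alkyne differ as drawn: C9 is the terminal carbon and C2 the internal one. The right side holds one molecule, the cyclopropene `CC(C)(C)OC(C)(C)[C:2]1=[CH:9][C:4]1([Cl:7])[Cl:3]`, whose ring has three carbon atoms. Two bonds form, C4-C9 and C4-C2, and both are new on the product side. No bond is gone as drawn; C9-C2 is a triple bond on the left and is drawn as a double bond on the right. On the product side, C4 has four single bonds. By reaction energy is meant the difference between the separate, relaxed molecules of the two sides; both levels are run on one set of geometries, from B3LYP-D3(BJ)/def2-SVP; electronic energies in the gas phase are used throughout. For this step the calculation gives a reaction energy of -75.1 kcal/mol at B3LYP-D3(BJ)/def2-SVP and of -65.8 kcal/mol at B3LYP-D3(BJ)/def2-TZVP: the reaction energy shifts by +9.3 kcal/mol. For this class (239 counted steps), the median shift is +8.1 kcal/mol and eight of ten fall between +6.8 kcal/mol and +9.2 kcal/mol; among those counted, this step lies over that span. As to a further step of the class, add 8.1 kcal/mol to its reaction energy at B3LYP-D3(BJ)/def2-SVP to estimate the one at B3LYP-D3(BJ)/def2-TZVP; the margin is 1.3 kcal/mol, as far as that span reaches from the median; the margin is on the shift between the two levels alone, not on how accurate either level is. Applied to this step, the rule turns -75.1 kcal/mol into -67.0 kcal/mol (plus 8.1 kcal/mol); the value computed at B3LYP-D3(BJ)/def2-TZVP is -65.8 kcal/mol, 1.2 kcal/mol away, inside the margin; a step beyond the span's end nearer the median can still lie inside the margin, which is the span's longer side.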